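`CCOC(=O)c1ccc(-[c:1]2[n:2][s:6][c:8](=O)[o:4]2)o1`

What does the barrier of this step come to in two kinds of calculation, and what can I allow for on the next step of its kind?

Let us take it slowly and start from what is drawn, with a furan ring sitting directly on the reacting carbon C1: `CCOC(=O)c1ccc(-[c:1]2[n:2][s:6][c:8](=O)[o:4]2)o1>>CCOC(=O)c1ccc([C:1]#[N+:2][S-:6])o1.O=[C:8]=[O:4]`. As drawn, from left to right, this step is a loss of carbon dioxide from a 1,3,4-oxathiazol-2-one to a nitrile sulfide.

The reactant holds two rings joined by one single bond. One is a furan, and the two carbons beside its ring oxygen carry the substituents: one bears an ethyl ester group, the other bears the second ring. That second ring has five members: a carbon, a nitrogen, a sulfur, a carbonyl carbon and an oxygen.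

Now put the labels on it. C1 bears the furan and is bonded to N2 and O4. N2 links C1 to S6, and S6 links N2 to C8. C8 bears the carbonyl oxygen, which has no label of its own, and O4 links C8 back to C1. Nothing in the furan or the ester group stands among the bonds that change.

Two bonds must break to get from left to right. C1-O4 breaks, which parts the ring oxygen from the carbon bearing the furan. S6-C8 breaks, which parts the carbonyl carbon from the sulfur. Those two cuts divide the ring into two fragments: C1, N2 and S6 stay with the furan, while C8 leaves with O4 and the carbonyl oxygen.

What is new on the right is this: C1 and N2 are joined by a triple bond, N2 bears a formal positive charge, and S6, now the end atom of the chain, bears a formal negative charge. C8 has a double bond to O4 and a double bond to the carbonyl oxygen, as carbon dioxide.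

Geometries from B3LYP-D3(BJ)/def2-SVP; on them electronic energies in the gas phase, barriers from the reactant at its lowest located minimum. The barrier of this step: 42.9 kcal/mol at M06-2X/def2-TZVP; 44.0 kcal/mol at ωB97M-V/def2-TZVP; the move, +1.1 kcal/mol. That move has a median of +1.1 kcal/mol in its class (170 steps computed alike) and runs from +0.7 kcal/mol to +1.2 kcal/mol in eight of ten: this step lies inside that span. What to allow for on a next step of this class computed alike: 0.4 kcal/mol around the barrier at M06-2X/def2-TZVP with the class's median added, as in eight of ten or more of these steps. For this step too the sum came within the allowance: 44.0 kcal/mol, 0.0 kcal/mol from its barrier at ωB97M-V/def2-TZVP; without the median added the miss is 1.1 kcal/mol; this step is one of the 170 steps counted.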